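Let us take this case the way a forecaster had to take it. What could the forecaster see? Two drawn structures, the list of bonds that change, and the method and medium of the calculation. What could it not see? Any number that the calculation produced. You are in the same seat for the next few minutes.

Look at the reactant, `C[C:6](C)([CH:1]=O)[C:4](N)=[CH2:9]`. C6 is a quaternary carbon: it bears two methyl groups, the formyl carbon C1, and C4. C4 bears the amino group and is double-bonded to the methylene carbon C9. Now set the product beside it, `C[C:6](C)=[C:4](N)[CH2:9][CH:1]=O`. The formyl group sits on C9, and the double bond lies between C4 and C6. Between the two pictures C6-C1 breaks and C9-C1 forms. C9-C4 drops to a single bond, and C4-C6 rises to a double bond. The four reacting atoms make a ring of four at the saddle point.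

How did the forecaster reason from there? The forecaster pictured a migration of the formyl group in a single event, with the migrating carbon partly bonded to both termini at once. It reasoned that the amino group would let the methylene terminus push electron density toward the migrating carbon. It thought that the carbonyl oxygen would help that carbon accept density, and that this should bring the barrier under that of a plain alkyl migration. The forecaster argued that a four-membered arrangement should all the same be costly, since a strong carbon-carbon bond would have to loosen before the new one was well made. On the geometry, the forecaster expected both partial bonds to be long, with the breaking one the shorter of the two. It reasoned that the shift of the double bond would stand near its middle, and it judged that the transition state should be central.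

Now the calculation. You need a convention before any energy means anything: unless something else is named, an energy here is an electronic energy at B3LYP-D3/TZVP in the gas phase, and a barrier is counted from the reactant as the data set optimised it on its own. The RGD1 data set gives the energies, at B3LYP-D3/TZVP; ours, on the set's geometries, are the bond orders and charges, at B3LYP-D3(BJ)/def2-SVP; the set assigned the saddle point to this reaction with a trained classifier, and it reports no path followed from it at a DFT level. The data set lists this step in the opposite direction: the side told here as the reactant is the one that it lists as the product, and the barrier told here is counted from the data set's own energies of the saddle point and of that side.

Geometry comes before energy. Where does C1 sit between its two partners? The saddle point shows C6-C1 at 1.86 Å and C9-C1 at 1.84 Å at the transition state. To speak about how much bonding is in those contacts you need a definition: the bond orders are of Wiberg's kind, in the IAO basis and the charges are IAO charges, at B3LYP-D3(BJ)/def2-SVP on the data set's geometries. The calculation gives a bond order of 0.55 for C6-C1 at the transition state and a bond order of 0.58 for C9-C1. The allylic frame has a bond order of 1.16 for C9-C4 and a bond order of 1.13 for C4-C6. On how far each has come: C6-C1 stands at 43% of its change in bond order, and C9-C1 stands at 58% of its change in bond order. On average the two forming and breaking bonds stand at 50% of their change in bond order.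

How high is the saddle point? The calculation gives a barrier in electronic energy at B3LYP-D3/TZVP in the gas phase (above the reactant as the data set optimised it on its own) that comes to 42.0 kcal/mol. And what separates the two sides? The calculation gives a reaction energy of -0.2 kcal/mol in electronic energy at B3LYP-D3/TZVP in the gas phase (between the molecules of the two sides, each as the data set optimised it on its own). For the way back it gives a reverse barrier of 42.2 kcal/mol in electronic energy at B3LYP-D3/TZVP in the gas phase (above the product as the data set optimised it on its own).

Now go through the items one at a time. On the breaking bond: the blind forecast of 2.10 Å for C6-C1 at the transition state is 0.24 Å longer than the calculated value. On the forming bond: the forecast of 2.25 Å for C9-C1 is 0.41 Å longer than the calculated value. On the look of the transition state: the blind forecast that the transition state would be central holds: this is a central transition state. On the height of the barrier: the blind forecast of 32.0 kcal/mol for the barrier in electronic energy at B3LYP-D3/TZVP in the gas phase (above the reactant as the data set optimised it on its own) lies 10.0 kcal/mol under the calculated value.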